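Read with its labels, the reaction places a methyl group at one end of an open carbon chain, a methylene end at the other, and a pyridine ring on the middle carbon of the chain: `c1cncc([C:11](=[CH:2]/[CH:3]=[CH2:1])/[CH:9]=[CH:8]\[CH3:5])c1>>c1cncc([C:11](/[CH:2]=[CH:3]\[CH3:1])=[CH:9]/[CH:8]=[CH2:5])c1`. The step drawn here, read from left to right, is a [1,7]-sigmatropic hydrogen shift.

The chain has seven carbons, in the sequence C5, C8, C9, C11, C2, C3, C1, and the reactant is a triene with its three double bonds at C8-C9, C11-C2 and C3-C1. Three single bonds alternate with them along the chain: C5-C8, C9-C11 and C2-C3. C5 is the methyl carbon; it bears three hydrogens, one of which is H5, and its one carbon neighbour is C8. C1 is the methylene end and bears two hydrogens. C2, C3, C8 and C9 each bear one hydrogen and no other group. C11 bears no hydrogen; its third substituent is the six-membered pyridine ring, attached through the ring carbon meta to the nitrogen. The ring has no bond on the list of changes. As drawn, C9 and C3 stand cis across C11-C2, and C11 and C5 stand cis across C8-C9. The molecule is neutral and has no formal charges.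

In this step the H5-C5 bond breaks and the H5-C1 bond forms. Along the chain, C5-C8 rises to a double bond, C8-C9 drops to a single bond, C9-C11 rises to a double bond, C11-C2 drops to a single bond, C2-C3 rises to a double bond and C3-C1 drops to a single bond. In the product, C1 is the methyl carbon and C5 the methylene end. Without its labels the product is drawn as the very structure of the reactant, the two chain ends having exchanged roles.

Counted from the reactant at its lowest located minimum; in this class one molecule passes through the saddle point; all at B3LYP-D3(BJ)/def2-SVP, geometries and harmonic frequencies too, as an ideal gas at 298.15 K and 1 atm. A Gibbs free energy of activation adds to the electronic barrier the changes in zero-point energy, thermal enthalpy and, times minus the temperature, entropy. In electronic energy 20.7 kcal/mol, in free energy 20.1 kcal/mol: this reaction's correction comes to -0.6 kcal/mol. In the 333 reactions counted for this class the median correction is -0.6 kcal/mol, four in five from -1.4 kcal/mol to 0.0 kcal/mol; here it lies inside that range. For a further reaction of the class: its electronic barrier less 0.6 kcal/mol, margin 0.8 kcal/mol: enough in at least four of five counted reactions. 20.7 kcal/mol less 0.6 kcal/mol leaves 20.1 kcal/mol; computed: 20.1 kcal/mol; the gap, 0.0 kcal/mol, lies inside the margin.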